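`CC(C)O/[CH:6]=[CH:5]\[CH2:1][O:3][C:9]#[N:4]>>CC(C)O[C@@H:6]([CH:5]=[CH2:1])[N:4]=[C:9]=[O:3]` is the isopropoxy member, and `CC/[CH:6]=[CH:5]\[CH2:1][O:3][C:9]#[N:4]>>CC[C@H:6]([CH:5]=[CH2:1])[N:4]=[C:9]=[O:3]` is the ethyl member. The pair shown is made of two reactions of a single class: from left to right as drawn, a [3,3]-sigmatropic rearrangement of an allylic cyanate or thiocyanate to an isocyanate or isothiocyanate each time.

The single change between the two structures is the group on C6: an isopropoxy group, bound through its oxygen, in the isopropoxy member, and an ethyl group, bound through its methylene carbon, in the ethyl member. On the left-hand side of each reaction stands an allylic cyanate. C6 and C5 share a double bond, C5 is joined to the methylene carbon C1, and C1 carries O3, which is bound to C9 of the cyano group, with C9 triply bonded to N4. On the right-hand side stands an isocyanate. C6 carries N4, the atoms N4, C9 and O3 form a chain with two double bonds, and C5 and C1 make up a vinyl group on C6. The bond changes are the same for both members. N4-C6 forms and O3-C1 breaks. C9-O3 rises to a double bond, C1-C5 rises to a double bond, C5-C6 drops to a single bond, and N4-C9 drops from triple to double. The changed group sits directly on C6, an atom whose bonds change, on both sides: on the left, C6 is a carbon of the double bond; on the right, it holds the group, N4, C5 and a hydrogen.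

Either member's reaction energy is a difference between the reactant and the product, each at its lowest located minimum: right-hand side less left-hand side; reaction energies are ranked with their signs, the more negative being the lower, and not ranked at 1.0 kcal/mol or less apart; reactants and products keep the structures optimised at B3LYP-D3(BJ)/def2-SVP, at whichever level their energy is computed; what is compared throughout is the electronic reaction energy in the gas phase. The reaction energies at M06-2X/def2-TZVP are -21.4 kcal/mol (the isopropoxy member) and -25.8 kcal/mol (the ethyl member): the ethyl member is lower in reaction energy by 4.4 kcal/mol. The isopropoxy member's reaction energy at ωB97M-V/def2-TZVP amounts to -23.0 kcal/mol, the ethyl member's to -26.8 kcal/mol; the two differ by 3.8 kcal/mol, with the ethyl member the lower. The difference, the ethyl member's reaction energy less the isopropoxy member's, is what a formal exchange would cost or give: the ethyl member's reaction forwards together with the isopropoxy member's backwards. The shifts from M06-2X/def2-TZVP to ωB97M-V/def2-TZVP are -1.6 kcal/mol (the isopropoxy member) and -1.0 kcal/mol (the ethyl member); the difference was -4.4 kcal/mol and becomes -3.8 kcal/mol: a change of 0.6 kcal/mol. Within the class (206 counted pairs from 148 reactions), the median sizes are 1.7 kcal/mol for the shift of a reaction energy and 0.4 kcal/mol for the change of a difference; in eight pairs out of ten the change stays at 0.7 kcal/mol or less; a lower member is named at M06-2X/def2-TZVP in 148 pairs; at ωB97M-V/def2-TZVP that member stays lower in 142, gives way in none, and the call is too close in 6; that count includes this pair. Given a further pair from this class, take the difference as it stands at M06-2X/def2-TZVP and use that value at ωB97M-V/def2-TZVP: eight pairs out of ten stay within 0.7 kcal/mol; of the 148 ranked pairs the ranking survives in 142; the 0.4 kcal/mol of a difference compares with 1.7 kcal/mol for a reaction energy on its own: at least double; the counts compare one setting with the other and give no verdict on either level. In this pair the difference changes by 0.6 kcal/mol, within the rule's 0.7 kcal/mol; the ethyl member stays the lower member, at M06-2X/def2-TZVP and at ωB97M-V/def2-TZVP.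

How often such an estimate holds was counted on some computed cases of the class; for further cases it may hold less often.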